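Start with the reactant, `C=[C:6]([C:8](C)=O)/[C:5](O)=[N:4]/C`. C6 is the inner carbon of a terminal alkene and carries two groups: the acetyl group, joined through its carbonyl carbon C8, and the carbon C5. C5 bears a hydroxyl group and is doubly bonded to N4, and N4 carries a methyl group. In the product, `C=[C:6]=[C:5](O)[N:4](C)[C:8](C)=O`, the acetyl group sits on nitrogen, and C6 has become the middle carbon of an allene.

Reading one drawing against the other gives the bond changes. C8-C6 breaks. C8-N4 forms. C5-C6 rises to a double bond, and C5-N4 drops to a single bond. The acetyl group therefore moves from carbon to nitrogen across the C5 atom that links them, and the hydroxyl group, the two methyl groups and the terminal methylene end stay where they are. At the saddle point the reacting atoms C8, C6, C5 and N4 form a ring of four atoms.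

For anyone who wants to know what such an acyl shift costs, two questions are open. How high is the barrier? And how much does that number move when the same saddle point and the same minima are evaluated at another level?

An energy needs its convention stated, and here barriers are counted from the minimum at the reactant end of the path; unless something else is named they are given in electronic energy, in the gas phase, at B3LYP-D3(BJ)/def2-SVP. The geometries were found at B3LYP-D3(BJ)/def2-SVP, and the other levels are single points on them.

For the acetyl migration the calculation gives a barrier in electronic energy above the minimum at the reactant end of the path at B3LYP-D3(BJ)/def2-SVP in the gas phase that comes to 44.9 kcal/mol. The product side comes out as a 13.1 kcal/mol reaction energy in electronic energy between the minima at the two ends of the path at B3LYP-D3(BJ)/def2-SVP in the gas phase.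

What does the dispersion term contribute? With that term left out, the calculation gives a barrier in electronic energy above the minimum at the reactant end of the path at B3LYP/def2-SVP//B3LYP-D3(BJ)/def2-SVP in the gas phase that comes to 44.8 kcal/mol, along with a 13.2 kcal/mol reaction energy in electronic energy between the minima at the two ends of the path at B3LYP/def2-SVP//B3LYP-D3(BJ)/def2-SVP in the gas phase. Set side by side, at B3LYP-D3(BJ)/def2-SVP, in electronic energy, the D3(BJ) dispersion term moves the barrier, counted from the minimum at the reactant end of the path, by 0.1 kcal/mol, which counts as about the same.

Next comes the level that differs in both respects named in its label. There the calculation gives a barrier in electronic energy above the minimum at the reactant end of the path at M06-2X/def2-TZVP//B3LYP-D3(BJ)/def2-SVP in the gas phase that comes to 47.3 kcal/mol, and a 12.7 kcal/mol reaction energy in electronic energy between the minima at the two ends of the path at M06-2X/def2-TZVP//B3LYP-D3(BJ)/def2-SVP in the gas phase. Against the geometry's own level, in electronic energy in the gas phase, the change from B3LYP-D3(BJ)/def2-SVP to M06-2X/def2-TZVP//B3LYP-D3(BJ)/def2-SVP raises the barrier, counted from the minimum at the reactant end of the path, by 2.5 kcal/mol.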